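The question: which atoms of the two molecules in this step join, what does the product hold, and what do the figures for the step come to? In the reaction as drawn, `CCC=[C:9]=[O:7].CO[C:2](C)=[C:3]=O>>CC/C=[C:9]1\[O:7][C:3](=O)[C@@:2]1(C)OC`, an ethyl group sits on the carbon next to C9, and a methoxy group and a methyl group both sit on C2. As drawn, from left to right, this step is a [2+2] cycloaddition of two ketenes to a 4-alkylidene beta-lactone (the diketene type). The molecule `CCC=[C:9]=[O:7]` is ethylketene, with C9 as its central carbon and O7 as its oxygen. The molecule `CO[C:2](C)=[C:3]=O` is a ketene with two substituents on its terminal carbon: C2 is that terminal carbon and C3 is the central one. Each ketene holds a pair of cumulated double bonds at its central carbon. The product `CC/C=[C:9]1\[O:7][C:3](=O)[C@@:2]1(C)OC` is a single molecule that holds a four-membered ring. Two bonds are new on the product side: C2-C9 forms, joining the carbon that bears the methoxy group to the central carbon of ethylketene, and C3-O7 forms, joining the central carbon of the other ketene to the oxygen of ethylketene. No bond is gone outright. C2-C3 drops to a single bond, and C9-O7 drops to a single bond. C3 becomes the carbonyl carbon of the lactone and O7 its ring oxygen. C2 is drawn as a stereocentre with one configuration, and the double bond at C9 is drawn with a fixed geometry. The geometries, the harmonic frequencies and the energies all come from one level, B3LYP-D3(BJ)/def2-SVP in the gas phase; both reaction energies are differences between the separate, relaxed molecules of the two sides, product side less reactant side; in this class two molecules become one; 298.15 K, every species an ideal gas at 1 atm. This step's reaction energy: -40.9 kcal/mol in electronic energy, -22.9 kcal/mol in free energy; the correction is +18.0 kcal/mol. The entropy term alone comes to +15.0 kcal/mol: the product is one molecule where two moved and turned freely, and that motion is now vibration; the rest of the correction, +3.0 kcal/mol, is zero-point energy and thermal enthalpy. Leaving the class aside and counting all 22,021 computed steps in which two molecules become one, none larger than 28 non-hydrogen atoms, the corrections have their median at +18.1 kcal/mol; +16.1 kcal/mol to +19.7 kcal/mol holds four in five; for a step whose class is not counted, that gives: electronic reaction energy plus 18.1 kcal/mol, margin 2.0 kcal/mol. That margin comes from the classes counted, most of them cycloadditions, and does not hold for every class: many steps that join two molecules add only about 15 kcal/mol. For the 134 steps counted in this class alone the correction has a median of +17.4 kcal/mol and spans +16.9 kcal/mol to +18.1 kcal/mol in four cases of five; this step's own correction lies inside that range. The class's rule gives a further step's reaction energy in free energy as its electronic reaction energy plus 17.4 kcal/mol, give or take 0.7 kcal/mol, that range's farthest reach from its median; it is the correction's spread that the margin measures: how accurate the reaction energy is at this level is another matter. On this step the coarser rule gives -22.8 kcal/mol against -22.9 kcal/mol computed: 0.1 kcal/mol apart, inside the coarser rule's margin of 2.0 kcal/mol. The class's rule on this step: -40.9 kcal/mol plus 17.4 kcal/mol gives -23.5 kcal/mol, 0.6 kcal/mol from the computed -22.9 kcal/mol, inside the class's margin of 0.7 kcal/mol; the nearer estimate is the coarser one.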